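Which bond of this three-membered ring gives way, and how stretched is it at the saddle point? The step as drawn: `COC(=O)[C:6]1(C(=O)OC)[CH2:3][N:8]1c1cccc(Cl)c1>>COC(=O)[C-:6](C(=O)OC)[N+:8](c1cccc(Cl)c1)=[CH2:3]`.

As drawn, from left to right, this step is a ring opening of an aziridine to an azomethine ylide.

Start with the left side. The ring is C6, C3 and N8. C6 carries two ester groups, C3 is a bare methylene, and N8 carries a chlorophenyl ring with its chlorine meta to the nitrogen. On the right the ring is open: C6 has the formal minus charge, N8 the formal plus. One bond breaks, C6-C3. N8-C3 rises to a double bond. Open points for later me: how long is C6-C3 at the saddle point, how far has each bond got, does charge move onto C6, how high is the climb, and where does the step end?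

The drawn ring has C6-C3 measuring 1.51 Å at the reactant end of the path, and the saddle point has C6-C3 measuring 2.02 Å at the transition state. That saddle point has a single imaginary frequency of 499i cm-1. The bond orders are of Wiberg's kind, in the IAO basis and the charges are IAO charges, at B3LYP-D3(BJ)/def2-SVP. For progress, the optimised structure has C6-C3 with a bond order of 0.50 at the transition state and N8-C3 with a bond order of 1.27. C6-C3 has made 58% of its change in bond order. This is a central transition state.

Now the charge question, given the formal minus on C6 in the drawing. The path runs from a charge of 0.02 e on C6 at the reactant end of the path to a charge of -0.08 e on C6 at the transition state. On the other carbon the path runs from a charge of -0.14 e on C3 at the reactant end of the path to a charge of -0.09 e on C3 at the transition state.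

On to the cost. Unless something else is named, an energy here is a free energy (low modes after Grimme, 1 atm) at ωB97M-V/def2-TZVP on geometries from B3LYP-D3(BJ)/def2-SVP in the gas phase, and a barrier is counted from the reactant at its lowest located minimum. The climb in the calculation comes to a barrier of 33.4 kcal/mol in free energy (low modes after Grimme, 1 atm) above the reactant at its lowest located minimum at ωB97M-V/def2-TZVP//B3LYP-D3(BJ)/def2-SVP in the gas phase. What does a continuum medium do to it? Going from the gas phase to a conductor-like polarizable continuum model of acetonitrile at B3LYP-D3(BJ)/def2-SVP, in electronic energy, lowers the barrier, counted from the reactant at its lowest located minimum, by 2.2 kcal/mol. And the end point of the step? The calculation closes it with a reaction energy of 12.9 kcal/mol in free energy (low modes after Grimme, 1 atm) between the separate, relaxed molecules of the two sides at ωB97M-V/def2-TZVP//B3LYP-D3(BJ)/def2-SVP in the gas phase.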